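Which bonds have to be made and which broken in `CCC(=O)[C:6]#[N+:3][S-:7].CC/[CH:4]=[N:8]/C>>CCC(=O)[C:6]1=[N:3][S:7][C@H:4](CC)[N:8]1C`? C6-N8 and S7-C4 form, and no bond breaks outright. C6-N3 is drawn triple on the left and double on the right, and N8-C4 drops to a single bond. As drawn, from left to right, this step is a 1,3-dipolar cycloaddition of a nitrile sulfide to an imine. Partner A is `CCC(=O)[C:6]#[N+:3][S-:7]`, which bears N3, C6 and S7, and partner B is `CC/[CH:4]=[N:8]/C`, which bears C4 and N8.

What sits on the reacting atoms? C6 carries a carbonyl group with an ethyl group beyond it, C4 carries an ethyl group and a hydrogen, and N8 carries a methyl group. The left-hand structure puts a formal positive charge on N3 and a formal negative charge on S7, and the product shows neither. The product is a ring of five atoms.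

Several things have to be known before anything can be said about this step. How far has each new bond come at the transition state? Where does that point lie between the two ends? Which partner hands charge to the other?

Distance is the plainest place to begin. The optimised structure of the transition state shows 2.08 Å for C6-N8 and 2.93 Å for S7-C4 at the transition state, and the path ends with C6-N8 measuring 1.40 Å at the product end of the path and S7-C4 measuring 1.87 Å.

What of the bonding itself? Charges are IAO charges and bond orders are Wiberg bond orders in the IAO basis, at B3LYP-D3(BJ)/def2-SVP. The same structure carries a C6-N8 bond order of 0.30 at the transition state and an S7-C4 bond order of 0.15. In terms of progress, C6-N8 stands at 27% of its change in bond order, and S7-C4 stands at 16% of its change in bond order.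

And the multiple bonds drawn on the left? Here the calculation has a C6-N3 bond order of 2.14 and an N8-C4 bond order of 1.74.

Where, then, does this point lie on the path? On average the two forming bonds stand at 21% of their change in bond order, and the transition state is early.

Which partner gives electrons? Partner B has given up 0.10 e of charge at the transition state, and partner A has taken up 0.10 e of charge at the transition state.

What does it cost to bend each partner into that shape, and what comes back once the two interact? Energies now enter, and unless something else is named, barriers are counted from the separated molecules and given in electronic energy, in the gas phase, at ωB97M-V/def2-TZVP//B3LYP-D3(BJ)/def2-SVP. The electronic distortion energy of partner B at B3LYP-D3(BJ)/def2-SVP in the gas phase, 4.5 kcal/mol, is smaller than that of partner A, 13.6 kcal/mol. Against this cost stands an electronic interaction energy of -19.4 kcal/mol between the two distorted partners at the transition state at B3LYP-D3(BJ)/def2-SVP in the gas phase.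

How high is the barrier? The calculation arrives at a 2.2 kcal/mol barrier at ωB97M-V/def2-TZVP//B3LYP-D3(BJ)/def2-SVP in the gas phase, in electronic energy, above the separated molecules.

Where does the step end? Its end point lies at a reaction energy of -51.6 kcal/mol at ωB97M-V/def2-TZVP//B3LYP-D3(BJ)/def2-SVP in the gas phase, in electronic energy, between the separate, relaxed molecules of the two sides.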